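How far does the barrier of this step depend on the kind of calculation, and what do I allow for on a next step like it?

Start from the drawing, with the atoms labelled: `O=[C:4]1[CH2:9]/[C:5](=C\Cc2ccccc2)[O:2]1>>O=[C:4]=[CH2:9].C(Cc1ccccc1)=[C:5]=[O:2]`. The step drawn here, read from left to right, is a [2+2] cycloreversion of a 4-alkylidene beta-lactone to two ketenes.

C4 carries a carbonyl oxygen outside the ring and is bonded to O2, so it is the carbon of an ester group. C9, next to it, is a methylene group with two hydrogens and no other substituent. C5 bears no hydrogen: it is bonded to C9 and O2 and carries an exocyclic double bond to a carbon with one hydrogen. That carbon holds a methylene group, and the methylene group holds an unsubstituted phenyl ring, so two carbons stand between C5 and the phenyl ring. O2 lies between C4 and C5 and bears nothing else.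

The reactant `O=[C:4]1[CH2:9]/[C:5](=C\Cc2ccccc2)[O:2]1` is therefore a four-membered ring of three carbons and one oxygen, with C4 joined to C9, C9 to C5, C5 to O2, and O2 back to C4.

Two ring bonds break, C9-C5 and C4-O2, and they share no atom. The two other ring bonds remain: C9-C4 rises to a double bond, and O2-C5 rises to a double bond. The four-membered ring is gone, and two separate molecules stand in its place. In `[CH2:9]=[C:4]=O`, C4 now bears two double bonds, one to its carbonyl oxygen and one to C9. In `[O:2]=[C:5]=CCc1ccccc1`, C5 now bears two double bonds, one to O2 and one to the carbon of the old exocyclic double bond, and the chain with the phenyl ring stands unchanged on that carbon.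

Both barriers are electronic energies in the gas phase, counted from the reactant at its lowest located minimum, on geometries from B3LYP-D3(BJ)/def2-SVP. From B3LYP/def2-SVP to B3LYP-D3(BJ)/def2-SVP this step's barrier goes from 50.6 kcal/mol to 48.9 kcal/mol: by -1.7 kcal/mol. Of its class 42 steps are computed alike: for them that move has a median of -1.3 kcal/mol, and eight of ten lie between -1.9 kcal/mol and -1.0 kcal/mol: this step lies inside that span. Add the class's median to a barrier at B3LYP/def2-SVP: in eight of ten or more of these steps the sum lay within 0.6 kcal/mol of the barrier at B3LYP-D3(BJ)/def2-SVP; on a next step of the class allow for as much. This step's own sum, 49.3 kcal/mol, misses its barrier at B3LYP-D3(BJ)/def2-SVP by 0.4 kcal/mol: within the allowance; without the median added the miss is 1.7 kcal/mol; this step is one of the 42 steps counted.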